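Reacting atoms as drawn, reading `[CH2:4]=[N+:1]=[N-:2].CN(c1ccccc1)[C:3]#[N:9]>>CN(c1ccccc1)[C:3]1=[N:9][N:2]=[N:1][CH2:4]1`: on the left, C4 is the carbon end of the diazo compound `[CH2:4]=[N+:1]=[N-:2]`, carrying two hydrogens and joined to N1, and N2 is its terminal nitrogen. N1 carries the formal plus charge and N2 the formal minus. C3 is the cyano carbon of the nitrile `CN([C:3]#[N:9])c1ccccc1`, and its other substituent is an amine nitrogen bearing a methyl group and a phenyl group; N9 is the cyano nitrogen, with nothing on it beyond C3. The step drawn here, read from left to right, is a 1,3-dipolar cycloaddition of a diazo compound to a nitrile. On the right stands one neutral molecule, `CN([C:3]1=[N:9][N:2]=[N:1][CH2:4]1)c1ccccc1`, with a five-membered ring of two carbons and three nitrogens. Two bonds are new: C4-C3 forms between the methylene carbon and the cyano carbon, and N2-N9 forms between the terminal nitrogen of the diazo unit and the cyano nitrogen. No bond is gone outright. C4-N1 drops to a single bond, and C3-N9, triple on the left, is double on the right. The formal charges on N1 and N2 are gone. C4 is now a ring methylene bonded to C3 and N1, and C3 has three neighbours: C4, N9 and the amine nitrogen outside the ring. One set of geometries, optimised at B3LYP-D3(BJ)/def2-SVP, serves both levels; all energies are electronic energies in the gas phase; by reaction energy is meant the difference between the separate, relaxed molecules of the two sides. This step's reaction energy reads -21.4 kcal/mol at B3LYP-D3(BJ)/def2-SVP and -24.5 kcal/mol at ωB97M-V/def2-TZVP; the shift is -3.1 kcal/mol. Among the 63 steps counted for this class, the shift has a median of -2.8 kcal/mol, eight of ten from -4.2 kcal/mol to -0.4 kcal/mol; among those counted, this step lies inside that span. For a further step of this class, the class's rule gives its reaction energy at ωB97M-V/def2-TZVP as the one at B3LYP-D3(BJ)/def2-SVP less 2.8 kcal/mol, usually to within 2.4 kcal/mol, that span's farthest reach from its median; it is the shift's spread that the margin measures: how near either level comes to the true value is another matter. On this step: -21.4 kcal/mol less 2.8 kcal/mol gives -24.2 kcal/mol, against -24.5 kcal/mol at ωB97M-V/def2-TZVP, a gap of 0.3 kcal/mol, inside the margin.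

How often such an estimate holds was counted on some computed cases of the class; for further cases it may hold less often.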